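Notes for later, step as drawn: `COC(=O)Cc1ccc[n:4]c1.C[C:7](=[O:2])[O:3][OH:6]>>COC(=O)Cc1ccc[n+:4]([O-:6])c1.C[C:7]([OH:2])=[O:3]`.

N4 is the ring nitrogen of the pyridine, with a ring carbon on each side and no further substituent. One of those neighbours separates it from the ring carbon that carries the methylene, and that methylene is joined to the methyl ester group. On the other molecule, O6 carries H6 and is bonded to O3. O3 sits on C7, which also bears a methyl group and O2 by a double bond. Drawn left to right, N4-O6 and H6-O2 form, while O6-H6 and O6-O3 break. C7-O2 drops to a single bond and O3-C7 rises to a double bond.

The step drawn here, read from left to right, is an oxidation of a pyridine at nitrogen to its N-oxide by a peracid.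

The forecaster pictured a single cyclic passage with H6 shuttling across the peracid. It reasoned that this should avoid any charged intermediate. The forecaster judged the ring nitrogen a capable nucleophile and the peroxide link weak, and it expected these to keep the barrier down. The forecaster expected some cost from partial charge separation in the cyclic arrangement. The forecaster reasoned that a weak oxygen-oxygen bond gives way to a nitrogen-oxygen dative bond and a strong oxygen-hydrogen bond. It expected a strongly downhill step from that trade.

Time for the calculation. Ground rule for everything below: unless the sentence names something else, read every energy as electronic energy at ωB97M-V/def2-TZVP on geometries from B3LYP-D3(BJ)/def2-SVP in the gas phase and every barrier as measured from the separated molecules. The reference figure for this step is a 23.3 kcal/mol barrier in electronic energy above the separated molecules at ωB97M-V/def2-TZVP//B3LYP-D3(BJ)/def2-SVP in the gas phase. The blind forecast of 17.0 kcal/mol for the barrier in electronic energy above the separated molecules at ωB97M-V/def2-TZVP//B3LYP-D3(BJ)/def2-SVP in the gas phase proved 6.3 kcal/mol too low.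

From here I walk through the kinds of energy, same saddle point, same separated molecules. Zero-point energy brings a 23.5 kcal/mol barrier in electronic energy with zero-point energy above the separated molecules at ωB97M-V/def2-TZVP//B3LYP-D3(BJ)/def2-SVP in the gas phase. Next comes enthalpy, with a 23.4 kcal/mol barrier in enthalpy above the separated molecules at ωB97M-V/def2-TZVP//B3LYP-D3(BJ)/def2-SVP in the gas phase. The free-energy entry is a 35.8 kcal/mol barrier in free energy (harmonic, 1 atm) above the separated molecules at ωB97M-V/def2-TZVP//B3LYP-D3(BJ)/def2-SVP in the gas phase. Grimme's treatment of the low modes gives a 36.8 kcal/mol barrier in free energy (low modes after Grimme, 1 atm) above the separated molecules at ωB97M-V/def2-TZVP//B3LYP-D3(BJ)/def2-SVP in the gas phase.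

The standard state is the reference at which a free energy is counted: for dissolved molecules a fixed molar concentration, for a gas a fixed pressure. On the molar footing the harmonic treatment has a 33.9 kcal/mol barrier in free energy (harmonic, 1 M) above the separated molecules at ωB97M-V/def2-TZVP//B3LYP-D3(BJ)/def2-SVP in the gas phase. The low-mode treatment there has a 34.9 kcal/mol barrier in free energy (low modes after Grimme, 1 M) above the separated molecules at ωB97M-V/def2-TZVP//B3LYP-D3(BJ)/def2-SVP in the gas phase.

Now the other starting point. From that complex the climb comes out as a 32.5 kcal/mol barrier in electronic energy above the complex of the two partners at ωB97M-V/def2-TZVP//B3LYP-D3(BJ)/def2-SVP in the gas phase. The low-mode free energy from the same complex comes to a 32.1 kcal/mol barrier in free energy (low modes after Grimme, 1 atm) above the complex of the two partners at ωB97M-V/def2-TZVP//B3LYP-D3(BJ)/def2-SVP in the gas phase.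

Last, where the step leads. The path has a reaction energy of -24.9 kcal/mol in electronic energy between the minima at the two ends of the path at ωB97M-V/def2-TZVP//B3LYP-D3(BJ)/def2-SVP in the gas phase. The same path has a reaction energy of -27.1 kcal/mol in electronic energy between the minima at the two ends of the path at B3LYP-D3(BJ)/def2-SVP in the gas phase. The separated molecules have a reaction energy of -21.7 kcal/mol in electronic energy between the separate, relaxed molecules of the two sides at ωB97M-V/def2-TZVP//B3LYP-D3(BJ)/def2-SVP in the gas phase. The blind forecast of -46.0 kcal/mol for the reaction energy in electronic energy between the separate, relaxed molecules of the two sides at ωB97M-V/def2-TZVP//B3LYP-D3(BJ)/def2-SVP in the gas phase proved 24.3 kcal/mol too low.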